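Read the groups off the drawing first, in `C[Si](C)(C)O[C:3]1=[C:10](C(F)(F)F)[O:6][C:4](=[O:7])[C:1]1=[O:2]>>C[Si](C)(C)O[C:3]([C:10](C(F)(F)F)=[O:6])=[C:1]=[O:2].[C-:4]#[O+:7]`: C3 carries a trimethylsilyloxy group, C10 carries a trifluoromethyl group, and C1 and C4 each carry a doubly bonded oxygen, O2 and O7 respectively. As drawn, from left to right, this step is a loss of carbon monoxide from a furan-2,3-dione to an alpha-oxoketene. The left side is one molecule, `C[Si](C)(C)O[C:3]1=[C:10](C(F)(F)F)[O:6][C:4](=[O:7])[C:1]1=[O:2]`, with a five-membered ring made of C1, C3, C10, O6 and C4. C3 and C10 share the double bond of the ring. C4 is the carbonyl carbon of a cyclic ester whose ring oxygen is O6, and C1 is a ketone carbon between C4 and C3. The right side is two molecules, the open-chain `C[Si](C)(C)O[C:3](=[C:1]=[O:2])[C:10](=[O:6])C(F)(F)F` and `[C-:4]#[O+:7]`, which is carbon monoxide. Two bonds of the ring break, O6-C4 and C4-C1, and these are the two bonds that tie C4 to the ring. No pair of atoms that stands apart on the left is joined by a bond on the right. C4 and O7 make up the carbon monoxide, drawn with a minus charge on C4 and a plus charge on O7, and C4-O7 rises to a triple bond. In the open chain, O6-C10 rises to a double bond, which makes C10 a ketone carbon bearing the trifluoromethyl group. C3-C10 drops to a single bond. C1-C3 rises to a double bond, and C3, C1 and O2 form the ketene unit, with the silyloxy oxygen and C10 both on C3. Both levels are run on one set of geometries, from B3LYP-D3(BJ)/def2-SVP; reaction energies are differences between the separate, relaxed molecules of the two sides; all energies are electronic energies in the gas phase. At B3LYP/def2-SVP this step's reaction energy is 25.8 kcal/mol; at B3LYP-D3(BJ)/def2-SVP it is 27.8 kcal/mol; that is a shift of +2.0 kcal/mol. Over 350 counted steps of this class, the median shift is +3.0 kcal/mol and eight of ten fall between +2.6 kcal/mol and +3.2 kcal/mol; among those counted, this step lies under that span. As to a further step of the class, add 3.0 kcal/mol to its reaction energy at B3LYP/def2-SVP to estimate the one at B3LYP-D3(BJ)/def2-SVP, give or take 0.4 kcal/mol, as far as that span reaches from the median; the margin is on the shift between the two levels alone, not on how accurate either level is. For this step the rule yields 25.8 kcal/mol plus 3.0 kcal/mol, that is 28.8 kcal/mol, against 27.8 kcal/mol at B3LYP-D3(BJ)/def2-SVP, a gap of 1.0 kcal/mol, outside the margin. B3LYP-D3(BJ)/def2-SVP puts this step's reaction energy too high: on the same geometries ωB97M-V/def2-TZVP gives +20.3 kcal/mol.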